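`CN(C)[CH2:8][CH2:2][N+:3](C)(C)[O-:9]`

H8-O9 forms, H8-C8 breaks, C2-N3 breaks, and C8-C2 rises to a double bond. That is my list. Two bonds go, one is new, and one gains order.

Now I draw the reactant, `CN(C)[CH2:8][CH2:2][N+:3](C)(C)[O-:9]`. N3 carries a positive formal charge and O9 a negative one, and the two are bonded. N3 also holds two methyl groups and C2. C2 is joined to C8, and C8 bears a dimethylamino group and H8. So H8 passes from C8 to O9 within one molecule. C2 and C8 end up doubly bonded in `[CH2:2]=[CH:8]N(C)C`. N3 and O9 leave as `C[N:3](C)[OH:9]`, with the former H8 on O9. One molecule goes in and two come out.

That much I can read from the drawing. The height of the barrier I cannot, so I turn to the calculation. The saddle point and the minima on both sides were optimised at B3LYP-D3(BJ)/def2-SVP in the gas phase, and every other level here is a single point on those structures. How high is the barrier at each level? How far does the number differ from one level to the next? What does the reaction energy come to? I settle my convention now. What follows is electronic energy at B3LYP-D3(BJ)/def2-SVP in the gas phase wherever nothing else is named, with each barrier counted from the reactant at its lowest located minimum.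

I take the shifts before the barriers. My opening choice leaves out the dispersion term and changes the basis set. In electronic energy in the gas phase, the change from B3LYP-D3(BJ)/def2-SVP to B3LYP/6-31G(d)//B3LYP-D3(BJ)/def2-SVP raises the barrier, counted from the reactant at its lowest located minimum, by 3.0 kcal/mol. Next I keep the basis set and leave out the dispersion term alone. At B3LYP-D3(BJ)/def2-SVP, in electronic energy, the D3(BJ) dispersion term moves the barrier, counted from the reactant at its lowest located minimum, by 0.7 kcal/mol, which counts as about the same. Now the dispersion term stays and the basis set changes. In electronic energy in the gas phase, the change from B3LYP-D3(BJ)/def2-SVP to B3LYP-D3(BJ)/6-31G(d)//B3LYP-D3(BJ)/def2-SVP raises the barrier, counted from the reactant at its lowest located minimum, by 3.7 kcal/mol. Then I change functional and basis set in one move. In electronic energy in the gas phase, the change from B3LYP-D3(BJ)/def2-SVP to M06-2X/6-311+G(d,p)//B3LYP-D3(BJ)/def2-SVP raises the barrier, counted from the reactant at its lowest located minimum, by 8.1 kcal/mol. My last choice keeps the basis set and changes the functional. In electronic energy in the gas phase, the change from B3LYP-D3(BJ)/def2-SVP to ωB97X-D/def2-SVP//B3LYP-D3(BJ)/def2-SVP raises the barrier, counted from the reactant at its lowest located minimum, by 3.8 kcal/mol.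

Those are the shifts. Now the barriers themselves, in the same order. Keeping the structures of the saddle point and of the minima on both sides as B3LYP-D3(BJ)/def2-SVP gave them, the barrier in electronic energy above the reactant at its lowest located minimum in the gas phase is 20.1 kcal/mol at B3LYP-D3(BJ)/def2-SVP, 23.1 kcal/mol at B3LYP/6-31G(d), 19.4 kcal/mol at B3LYP/def2-SVP, 23.8 kcal/mol at B3LYP-D3(BJ)/6-31G(d), 28.2 kcal/mol at M06-2X/6-311+G(d,p) and 23.9 kcal/mol at ωB97X-D/def2-SVP.

Now the two ends of the step, with the same levels in the same order. I begin where the structures were found, and there the step carries a 0.8 kcal/mol reaction energy in electronic energy between the separate, relaxed molecules of the two sides at B3LYP-D3(BJ)/def2-SVP in the gas phase. Next I write down a -1.9 kcal/mol reaction energy in electronic energy between the separate, relaxed molecules of the two sides at B3LYP/6-31G(d)//B3LYP-D3(BJ)/def2-SVP in the gas phase. Then comes a -6.3 kcal/mol reaction energy in electronic energy between the separate, relaxed molecules of the two sides at B3LYP/def2-SVP//B3LYP-D3(BJ)/def2-SVP in the gas phase. I add a 5.2 kcal/mol reaction energy in electronic energy between the separate, relaxed molecules of the two sides at B3LYP-D3(BJ)/6-31G(d)//B3LYP-D3(BJ)/def2-SVP in the gas phase. The next entry is a 1.7 kcal/mol reaction energy in electronic energy between the separate, relaxed molecules of the two sides at M06-2X/6-311+G(d,p)//B3LYP-D3(BJ)/def2-SVP in the gas phase. I close my list with a 2.4 kcal/mol reaction energy in electronic energy between the separate, relaxed molecules of the two sides at ωB97X-D/def2-SVP//B3LYP-D3(BJ)/def2-SVP in the gas phase.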